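What does this step do to the molecule, and how high is its barrier?

Start with the drawing, `C[C@@H:8]([CH:1]=[O:9])[C:2](N)=O>>C/[CH:8]=[CH:1]/[O:9][C:2](N)=O`, and look at the groups around C8. This carbon is a stereocentre and carries four different substituents: a hydrogen, a methyl group, the aldehyde carbon C1 with its oxygen O9, and C2, the carbonyl carbon of a primary amide. Its class: steps of two public data sets, computed anew, in which bonds between the same elements form, break and change their order in the same pattern.

The reactant is a single small molecule, an aldehyde and an amide joined through C8, and the two sides of the arrow are isomers. C1 bears one hydrogen and a double bond to O9. C2 bears an amino group and its own carbonyl oxygen, and neither of these is among the bonds that change.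

Now read the changes across the arrow. The bond C8-C2 breaks, which takes the carbamoyl group off the carbon skeleton. The bond O9-C2 forms, which hands that same group to the aldehyde oxygen. C1-O9 drops to a single bond, and C8-C1 rises to a double bond. The carbamoyl group has passed from C8 to O9, across C1, as one unit, and no hydrogen changes its place. At the saddle point the reacting atoms C8, C1, O9 and C2 form a ring of four atoms.

The product is an enol carbamate. New in it are the double bond between C8 and C1, drawn trans, with the methyl group on C8 opposite O9 on C1, and the link from O9 to C2, which now bears two oxygens and a nitrogen. The stereocentre at C8 is gone.

Gas phase, electronic energies, barriers from the minimum at the reactant end of the path; the geometries come from B3LYP-D3(BJ)/def2-SVP. The barrier of this step: 68.2 kcal/mol at M06-2X/def2-TZVP; 67.1 kcal/mol at ωB97M-V/def2-TZVP; the move, -1.1 kcal/mol. Its class, 241 steps computed alike, has a median of -0.4 kcal/mol for that change, with eight of ten from -1.3 kcal/mol to +0.7 kcal/mol: this step lies inside that span. A small median move, -0.4 kcal/mol: what counts on a next step of this class computed alike is the allowance, 1.1 kcal/mol around the barrier at M06-2X/def2-TZVP with the median added: it held in eight of ten or more of these steps. For this step the sum is 67.8 kcal/mol and the barrier at ωB97M-V/def2-TZVP 67.1 kcal/mol: 0.7 kcal/mol apart, within the allowance; taken as it is, the barrier at M06-2X/def2-TZVP misses that at ωB97M-V/def2-TZVP by 1.1 kcal/mol; this step is itself among the 241 steps counted.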